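The isobutyl member: `FC(F)[CH2:3][OH:4].CC(C)C[C:7](C(F)(F)F)=[O:6]>>FC(F)[CH:3]=[O:4].CC(C)C[C@H:7](C(F)(F)F)[OH:6]`

The 1,3-dioxolan-2-yl member: `FC(F)[CH2:3][OH:4].FC(F)(F)[C:7](C1OCCO1)=[O:6]>>FC(F)[CH:3]=[O:4].FC(F)(F)[C@@H:7](C1OCCO1)[OH:6]`

Read from left to right, both reactions drawn here are of one class: each is an uncatalysed transfer of two hydrogens from an alcohol to a carbonyl group.

Same in both reactions: the hydrogen source is difluoroethanol. Its carbon C3 bears a difluoromethyl group, the hydrogen H3 and the oxygen O4, and O4 bears H4. Same too: the partner is a ketone, with carbonyl carbon C7 double-bonded to O6 and carrying a trifluoromethyl group. The bond changes are identical in the two drawings. H3-C3 breaks and H3-C7 forms, so H3 passes from carbon to carbon. O4-H4 breaks and H4-O6 forms, so H4 passes from oxygen to oxygen. C3-O4 rises to a double bond and C7-O6 drops to a single bond.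

The one change is the remaining substituent on the ketone, and it sits directly on C7, the atom that gains H3. In the isobutyl member, that substituent is an isobutyl group, joined to C7 through its methylene end. In the 1,3-dioxolan-2-yl member, it is a 1,3-dioxolan-2-yl group, joined to C7 through the ring carbon between the two ring oxygens. That group is a five-membered ring of three carbons and two oxygens.

Each reaction gives difluoroacetaldehyde from the alcohol. The other product is a secondary alcohol: C7 now bears the former H3, O6 with the former H4, the trifluoromethyl group and the member's own group.

A barrier means, for both members, the height above the separated molecules; the numbers compared are electronic energies in the gas phase; both levels use one set of geometries, optimised at B3LYP-D3(BJ)/def2-SVP; a gap is called only where it is larger than 1.0 kcal/mol.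

The isobutyl member's barrier stands at 22.1 kcal/mol and the 1,3-dioxolan-2-yl member's at 18.4 kcal/mol at B3LYP-D3(BJ)/def2-SVP: the 1,3-dioxolan-2-yl member has the lower barrier, by 3.7 kcal/mol.

At B3LYP-D3(BJ)/def2-TZVP one finds a barrier of 29.4 kcal/mol for the isobutyl member and of 26.5 kcal/mol for the 1,3-dioxolan-2-yl member; between the two lies a gap of 2.9 kcal/mol, the 1,3-dioxolan-2-yl member being the lower.

From B3LYP-D3(BJ)/def2-SVP to B3LYP-D3(BJ)/def2-TZVP the isobutyl member's barrier moves by +7.3 kcal/mol and the 1,3-dioxolan-2-yl member's by +8.1 kcal/mol: the gap (the 1,3-dioxolan-2-yl member's barrier less the isobutyl member's) goes from -3.7 kcal/mol to -2.9 kcal/mol and so moves by 0.8 kcal/mol.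

Among 271 counted pairs that 267 reactions of the class form, the sizes of the moves have these medians: 5.6 kcal/mol for a barrier, 0.4 kcal/mol for a gap; for eight of ten gaps the move is 0.8 kcal/mol or less; taken over the 163 pairs whose gap is called at B3LYP-D3(BJ)/def2-SVP: the same order at B3LYP-D3(BJ)/def2-TZVP in 129, the other order in none, too close to call in 34; this pair is one of those counted.

As for a further pair of this class, the estimate of the gap at B3LYP-D3(BJ)/def2-TZVP is the gap at B3LYP-D3(BJ)/def2-SVP, to within 0.8 kcal/mol in eight cases of ten; a single barrier is another matter: its median move, 5.6 kcal/mol, is at least twice the gap's, 0.4 kcal/mol; these numbers are on the change of level alone, not on how true either level is.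

Here the gap moves by 0.8 kcal/mol, which is within the allowance of 0.8 kcal/mol; and the order stands: the lower barrier is the 1,3-dioxolan-2-yl member's at B3LYP-D3(BJ)/def2-SVP and at B3LYP-D3(BJ)/def2-TZVP.

How often such an estimate holds was counted on some computed cases of the class; for further cases it may hold less often.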